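A: `C[N:2]([NH2:11])[C:13](C)(N)[NH2:10]>>[H]/[N:10]=[C:13](\C)N.[H]/[N:11]=[N:2]\C.[H][H]` is the first reaction and `[H]/N=[C:9]1\[N:4]=[N:3][CH:8](C)[CH2:6]1>>C[CH:8]=[N+:3]=[N-:4].N=[C:9]=[CH2:6]` is the second. They share no molecule. I propose that we read each one off its drawing and then take its barrier through five kinds of energy.

B: Begin with the first reaction. What goes in?

A: One open-chain molecule, `C[N:2]([NH2:11])[C:13](C)(N)[NH2:10]`. C13 is a saturated carbon with four substituents: a methyl group, two amino groups, one of them N10, and the nitrogen N2. N2 bears a methyl group of its own and the amino nitrogen N11. N2 and N11 are a hydrazine unit. H10 sits on N10 and H11 sits on N11.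

B: Which bonds change?

A: Three bonds break and one forms. C13-N2 breaks, and the hydrazine unit leaves the carbon. N10-H10 breaks and N11-H11 breaks. The two freed hydrogen atoms join: H11-H10 forms. Two bonds drawn single in the reactant are drawn double in the products. C13-N10 rises to a double bond, and N2-N11 rises to a double bond.

B: How are these atoms connected at the saddle point?

A: The reacting atoms form a ring of six atoms: H11, N11, N2, C13, N10 and H10.

B: What is there at the end that was not there at the start?

A: Three fragments. `[H]/[N:10]=[C:13](\C)N` is an amidine in which C13 keeps its methyl group and its untouched amino group. `[H]/[N:11]=[N:2]\C` is a diazene with the methyl group still on N2. `[H][H]` is dihydrogen. The two double bonds and the hydrogen-hydrogen bond are all new.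

B: How high is the barrier, and on what footing is it counted?

A: The level is ωB97M-V/def2-TZVP on geometries from B3LYP-D3(BJ)/def2-SVP in the gas phase throughout; each barrier is counted from the minimum at the reactant end of the path. Zero-point and thermal terms come from the frequencies at B3LYP-D3(BJ)/def2-SVP, at 298.15 K. For the first reaction, in kcal/mol: 74.9 in electronic energy, 66.8 with zero-point energy, 67.2 as an enthalpy, 66.1 as a free energy (harmonic, 1 atm), 66.1 as a free energy (low modes after Grimme, 1 M).

B: Now the second reaction. What goes in?

A: Again one molecule, `[H]/N=[C:9]1\[N:4]=[N:3][CH:8](C)[CH2:6]1`, this time cyclic. The ring has five members: C9, N4, N3, C8 and C6. N4 and N3 are joined by a double bond. C8 bears a methyl group and one hydrogen, C6 is a methylene group, and C9 bears an imino group outside the ring.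

B: Which bonds change there?

A: Two bonds break and none forms. C9-N4 breaks and C8-C6 breaks, and the ring comes apart into two fragments. C8, N3 and N4 go one way, C6 and C9 the other. C8-N3 rises to a double bond, and C6-C9 rises to a double bond. At the transition state the reacting atoms form a ring of five atoms.

B: And the products?

A: `C[CH:8]=[N+:3]=[N-:4]` is a diazo compound: C8 keeps its methyl group, N3 is drawn with a formal positive charge and the terminal N4 with a formal negative one. `N=[C:9]=[CH2:6]` is a ketenimine: C9 is doubly bonded to C6 on one side and to the imino nitrogen on the other. The reactant is drawn with no formal charge at all.

A: The barrier of the second reaction, kind by kind, in kcal/mol: 70.5 (electronic energy), 66.2 (with zero-point energy), 67.0 (enthalpy), 65.4 (free energy, harmonic, 1 atm), 65.4 (free energy, low modes after Grimme, 1 M).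

B: Read the two drawings side by side. Where are they alike?

A: Each starts from one neutral molecule built of carbon, nitrogen and hydrogen, each falls into fragments, and each passes through a ring of reacting atoms. In each, single bonds next to the breaking ones become double bonds.

B: And where are they unlike?

A: One reactant is a chain, the other a ring. One gives three fragments, the other two. One makes a new bond, between two hydrogen atoms, and the other makes none. One ends in uncharged drawings throughout, the other in a product with separated formal charges. The rings at the saddle points have six atoms and five.

B: On which of the things we track do the two part?

A: In the terms of the calculation, one or more of the bonds that form or break in the first reaction end at a hydrogen atom, in the second reaction none does; both start from one molecule and end as more than one.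

B: The drawings differ in much else too. What does zero-point energy do to each barrier?

A: Adding zero-point energy moves the first reaction's barrier by -8.1 kcal/mol and the second reaction's by -4.3 kcal/mol: the first reaction's step is the lower by 3.8 kcal/mol.

B: And the step from enthalpy to free energy?

A: From enthalpy to free energy (harmonic, 1 atm) the first reaction's barrier shifts by -1.1 kcal/mol and the second's by -1.6 kcal/mol: the two steps are about the same.

B: Where do the two zero-point steps stand among other computed reactions of their kinds?

A: For the one with hydrogen, -8.1 kcal/mol is the first reaction's zero-point step; the 2,900 computed reactions from one molecule with a hydrogen among the atoms whose bonds form or break have a median of -3.7 kcal/mol, with the first tenth at -5.5 kcal/mol and the last at -2.6 kcal/mol: it lies below the first. Next to it, the second reaction's zero-point step, -4.3 kcal/mol, lies below the first tenth of the 4,051 computed reactions from one molecule with no hydrogen among the atoms whose bonds form or break: median -1.8 kcal/mol, first and last tenth -3.3 kcal/mol and -0.8 kcal/mol.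

B: Does the change of standard state touch either barrier?

A: Moving the standard state from 1 atm to 1 M leaves both free-energy barriers as they are: in each reaction one species goes in and one saddle point comes out.

B: Which barrier stands above the other, and by how much in each kind of energy?

A: The first reaction's barrier is the higher in both: by 4.4 kcal/mol in electronic energy and by 0.7 kcal/mol in free energy (low modes after Grimme, 1 M), a gap narrower by 3.7 kcal/mol.

B: How often do pairs of this kind show that order of zero-point steps?

A: As in 82 of 100 pairs of this kind, the reaction with a hydrogen among the atoms whose bonds form or break has the lower zero-point step.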